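`O=C1CC[N+:1](=[CH2:5])[N-:9]1.CC[C:7]#[C:2]C>>CC[C:7]1=[C:2](C)[CH2:5][N:1]2CCC(=O)[N:9]21`

`O=C1CC[N+:1](=[CH2:5])[N-:9]1.C[C:2]#[C:7]Br>>C[C:2]1=[C:7](Br)[N:9]2C(=O)CC[N:1]2[CH2:5]1`

One class holds both reactions shown: taken from left to right as drawn, either one is a 1,3-dipolar cycloaddition of an azomethine imine to an alkyne.

Constant across both: the left-hand side holds the same five-membered ring, with a methylene carbon C5 double-bonded to N1, which carries the formal plus charge, and N9 beside N1 with the formal minus charge, N9 also bonded to the ring carbonyl carbon. The second molecule on the left in each is an alkyne, C2 triple-bonded to C7, with a methyl group on C2. The right-hand side in each is one bicyclic molecule: the old ring shares N1 and N9 with a new five-membered ring made of N1, C5, C2, C7 and N9. Two bonds form, C5-C2 and N9-C7. C5-N1 drops to a single bond, C2-C7 drops to a double bond, and the formal charges on N1 and N9 are gone. The changed group: the ethyl member has an ethyl group on C7, the bromo member a bromine atom on C7. On both sides the group stands directly on an atom whose bonds change: on the left on an alkyne carbon, on the right on the ring alkene carbon bonded to N9.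

The reaction energies compared come from the single level B3LYP-D3(BJ)/def2-SVP, for the gas phase; the four numbers rest on the structures optimised at B3LYP-D3(BJ)/def2-SVP, on which the harmonic frequencies are computed at the same level; both reaction energies are defined alike: the difference between the separate, relaxed molecules of the two sides, with the left-hand side subtracted; two reaction energies within 1.0 kcal/mol of each other are too close to call; otherwise the more negative one is named as the lower; in the free energies the temperature is 298.15 K and each molecule is an ideal gas at 1 atm; two molecules end as one in both reactions: translation and rotation are given up for vibration, a loss of entropy that the free energy counts and the electronic energy does not. In electronic energy, -60.8 kcal/mol is computed as the reaction energy of the ethyl member, -60.7 kcal/mol as that of the bromo member: a difference of 0.1 kcal/mol, too close to call. In free energy the reaction energy of the ethyl member is -40.8 kcal/mol and that of the bromo member -43.6 kcal/mol, so that the bromo member lies 2.8 kcal/mol lower. On paper, the bromo member's reaction forwards and the ethyl member's backwards add up to an exchange, whose energy is the bromo member's reaction energy less the ethyl member's. The step from electronic energy to free energy changes the reaction energy of the ethyl member by +20.0 kcal/mol and that of the bromo member by +17.1 kcal/mol; the difference between the two changes by 2.9 kcal/mol, from +0.1 kcal/mol to -2.8 kcal/mol. The count for this class covers 263 pairs built from 257 reactions: the median sizes are 18.0 kcal/mol for the shift of a reaction energy and 0.5 kcal/mol for the change of a difference; in eight pairs out of ten the change stays at 1.0 kcal/mol or less; of 197 pairs with a lower member in electronic energy, that member is still the lower in free energy in 194, the other one in none, and the call is too close in 3; this pair was itself counted for the class. If a further pair from the class is to be judged, no correction is applied: the difference in electronic energy is taken over in free energy, and eight times out of ten that misses by 1.0 kcal/mol or less; the lower member stays the lower in 194 of 197 pairs that can be ranked; a difference changes by 0.5 kcal/mol in the median, a reaction energy on its own shifts by 18.0 kcal/mol: at least twice as much; agreement between the two settings is counted; the accuracy of the harmonic treatment is a separate matter. The rule, applied to this pair, misses by 2.9 kcal/mol, outside the 1.0 kcal/mol allowed; in electronic energy no lower member can be named, while in free energy the bromo member lies lower.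

How often such an estimate holds was counted on some computed cases of the class; for further cases it may hold less often.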